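`O=S(=O)(c1ccccc1)[N:3]=[N+:4]=[N-:6].C/[CH:5]=[CH:8]\CC#N>>C[C@H:5]1[N:3](S(=O)(=O)c2ccccc2)[N:4]=[N:6][C@H:8]1CC#N`

`O=S(=O)(c1ccccc1)[N:3]=[N+:4]=[N-:6].C/[CH:5]=[CH:8]\[N+](=O)[O-]>>C[C@@H:5]1[N:3](S(=O)(=O)c2ccccc2)[N:4]=[N:6][C@@H:8]1[N+](=O)[O-]`

The two reactions drawn here belong to one class: read from left to right, each is a 1,3-dipolar cycloaddition of an azide to an alkene.

One thing changes between these two drawings: the group on C8 is cyanomethyl in the cyanomethyl member and nitro in the nitro member. The azide partner is benzenesulfonyl azide in both, a phenyl ring on a sulfonyl sulfur, with that sulfur bonded to N3 of the nitrogen chain N3, N4, N6. N4 carries the formal plus charge and N6 the formal minus charge. The alkene partner in both has a carbon-carbon double bond, C5-C8, with a methyl group on C5. In the cyanomethyl member, C8 carries a methylene that holds a cyano group. In the nitro member, the nitrogen of a nitro group is bonded straight to C8. Two bonds form, N3-C5 and N6-C8, and no bond breaks as drawn. C5-C8 drops to a single bond, and N3-N4 drops to a single bond. The changed group sits directly on a reacting atom: C8 is an alkene carbon that takes on the new bond to N6. Each product is a triazoline, a five-membered ring of N3, N4, N6, C8 and C5, with the benzenesulfonyl group on N3, a double bond between N4 and N6, the methyl group on C5 and the changed group on C8.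

Both members' barriers are counted from the separated molecules; every barrier below is an electronic energy at B3LYP-D3(BJ)/def2-SVP; no lower barrier is named where the two lie within 1.0 kcal/mol; no structure is optimised anew in the solvent model: the geometries are the gas-phase ones.

The barriers in the gas phase are 9.2 kcal/mol for the cyanomethyl member and 11.7 kcal/mol for the nitro member: the cyanomethyl member has the lower barrier, by 2.5 kcal/mol.

For the cyanomethyl member the barrier in a conductor-like polarizable continuum model of toluene is 10.6 kcal/mol, for the nitro member it is 12.9 kcal/mol: the cyanomethyl member has the lower barrier, by 2.3 kcal/mol.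

From the gas phase to the conductor-like model of toluene the cyanomethyl member's barrier moves by +1.4 kcal/mol and the nitro member's by +1.2 kcal/mol: the gap (the nitro member's barrier less the cyanomethyl member's) goes from +2.5 kcal/mol to +2.3 kcal/mol and so moves by 0.2 kcal/mol.

Over 648 counted pairs, made of 640 reactions of this class, a single barrier moves by a median of 0.8 kcal/mol, the gap of a pair by a median of 0.3 kcal/mol, signs left aside; eight of ten gaps stay within 0.6 kcal/mol; where the gap is called in the gas phase, in 382 pairs, the order holds in the conductor-like model of toluene in 350, turns in none and is too close to call in 32; this pair is among those counted.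

If a further pair of this class is in question, the estimate of the gap in the conductor-like model of toluene is the gap in the gas phase, to within 0.6 kcal/mol in eight cases of ten; a barrier by itself moves by 0.8 kcal/mol in the median, at least twice as far as a gap (0.3 kcal/mol); none of these numbers says how accurate the continuum model is.

Worked on this pair: a move of 0.2 kcal/mol, within the allowance of 0.6 kcal/mol; and the order stands: the lower barrier is the cyanomethyl member's in the gas phase and in the conductor-like model of toluene.

How often such an estimate holds was counted on some computed cases of the class; for further cases it may hold less often.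

Outside that comparison, on the same geometries, the more reliable ωB97M-V/def2-TZVP gives gas-phase barriers of 17.1 kcal/mol for the cyanomethyl member and 18.5 kcal/mol for the nitro member.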